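How high is the barrier for this step? Start with the drawing: `O=C(O)c1ccc(-c2c[c:4]([I:1])cc3c2NCNS3(=O)=O)cc1.[Cu:2]<-1([N:3]2C(CCC2)=O)<-[n]2ccccc2-c2[n]1cccc2>>[Cu:2]<-1([c:4]2cc3S(NCNc3c(c2)-c2ccc(cc2)C(O)=O)(=O)=O)(<-[n]2ccccc2-c2[n]1cccc2)([N:3]1C(=O)CCC1)[I:1]`. The step is an oxidative addition of an aryl halide to a neutral copper complex. In the starting complex Cu2 carries bipyridine and a deprotonated pyrrolidinone. Both energies and geometries rest on OrbMol v2 (a neural network potential). The pyrrolidinone reaches Cu2 through N3, and both nitrogens of the bipyridine reach Cu2 and complete a ring with it. On the other partner, I1 sits on C4, a carbon of a benzene ring with hydrogens on both neighbouring carbons. That benzene is fused to a ring holding a sulfonyl group and two nitrogens, and it also carries a carboxyphenyl group. In the drawing Cu2-C4 and Cu2-I1 form while C4-I1 breaks. The end of the drawing shows the aryl ring, I1, N3 and both bipyridine nitrogens all on Cu2. The other steps of the cycle were left out. The two molecules form one complex at the start. The aryl halide is not yet bound to Cu2 at the start, and its approach is part of the climb. The complex was taken as a singlet throughout.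

The forecaster was given the structures, the type of step, the method and a remark on the start, but no number. The forecaster judged the metal only modestly electron-rich: the bipyridine gives and also accepts, while the deprotonated pyrrolidinone pushes hard through N3 and lifts the filled metal orbitals toward the carbon-iodine antibonding orbital. It reasoned that copper holds its d electrons tightly, and it expected a clearly uphill step. On the arene it saw hydrogens on both sides of C4, which left the approach open, and it weighed the mild pull of the sulfonyl and carboxyphenyl groups against the donation of the ring nitrogen para to C4, judging the net effect small and the weak carbon-iodine bond the main help. It pictured the saddle point as a triangle of Cu2, C4 and I1, with the complex bending away from near-linear at the amidate, and it expected that point to come late, with Cu2-C4 already near its final length, since the product lies uphill. It also reasoned that dispersion contact between the partners at the start adds a little to the barrier. Finally it judged that the crowded product gains strong Cu2-C4 and Cu2-I1 bonds without repaying the full cost, and it placed the end above the start but well beneath the saddle point.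

Now to the calculation, beginning with the bond that breaks. C4-I1 runs from 2.09 Å through 2.49 Å at the saddle point to 3.00 Å. The forecast of 2.40 Å for C4-I1 in the transition state was 0.09 Å too short. Next come the bonds that form on the metal. At the transition state Cu2-C4 is 2.00 Å, in the product form 1.90 Å. On Cu2-C4 in the transition state the forecaster gave 2.03 Å, which is 0.03 Å too long. At the transition state Cu2-I1 is 2.50 Å, in the product form 2.48 Å. The angle C4-Cu2-I1 is 66° in the transition state and 86° in the product form. OrbMol v2 imitates ωB97M-V/def2-TZVPD, and a small network taught at that level on similar steps corrected its electronic energies. Cu2-N3 passes from 1.98 Å at the transition state to 1.90 Å in the product form. Energies are gas-phase electronic energy, measured from the first minimum. Here is the answer to the opening question: the climb reaches a saddle point 23.3 kcal/mol above the start. The barrier is counted from one arrangement and conformer of the partners, and a lower one is not ruled out. For the barrier the forecast was 27.0 kcal/mol, 3.7 kcal/mol too high. The end lies 20.9 kcal/mol above the start. For the end minus the start the forecast stood at 13.0 kcal/mol, 7.9 kcal/mol too low. The product form then faces a return barrier of 2.4 kcal/mol. One barrier of the step, forward or back, is near the error of the method. At the end of this step one nitrogen of the chelating ligand is held only loosely by copper.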